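Bonds to make and break, read off `C[C:5](=O)[O:2]/[CH:8]=[CH:1]\[CH:9]=[N:7]\CC#N>>C[C:5](=O)[N:7](CC#N)/[CH:9]=[CH:1]\[CH:8]=[O:2]`: N7-C5 forms, O2-C5 breaks. As drawn, from left to right, this step is a 1,5-shift of an acyl group from oxygen to nitrogen. The reactant is an enol ester at one end and an imine at the other. Its chain runs from the acetyl carbon C5 through O2 to C8, then on through C1 and C9 to N7. C5 carries a methyl group and a carbonyl oxygen. C8, C1 and C9 each carry one hydrogen. N7 carries the cyanomethyl group. O2 and C9 stand cis across the C1-C8 double bond. The product is an amide at N7 and an aldehyde at C8. Its N7 has three carbon neighbours: C5, C9 and the cyanomethyl carbon. O2 is the carbonyl oxygen of the aldehyde, bonded to C8 alone. C9-C1 rises to a double bond, and N7 and C8 stand cis across it. C8-O2 rises to a double bond. N7-C9 drops to a single bond, and C1-C8 drops to a single bond. All barriers rest on electronic energies from B3LYP-D3(BJ)/def2-SVP; as its zero a barrier has the reactant at its lowest located minimum; the geometries are those optimised in the gas phase, and a solvent model enters by single-point energies on them. This step's barrier is 13.2 kcal/mol in the gas phase and 12.3 kcal/mol in a conductor-like polarizable continuum model of acetonitrile: the change of medium shifts the barrier by -0.9 kcal/mol. In the class as counted, 155 steps, the shift of the barrier has -1.8 kcal/mol as its median and -2.9 kcal/mol to -0.5 kcal/mol as the span of eight in ten; this step, itself counted, lies within that span. For a further step that belongs to this class, the barrier in the conductor-like model of acetonitrile is estimated as the one in the gas phase less 1.8 kcal/mol; the margin that goes with the estimate is 1.3 kcal/mol, the farthest that the span runs from its median; the margin tells how well the one medium's barrier can stand in for the other's, nothing on the continuum model's accuracy; more than half of the median shift is margin here (1.3 kcal/mol of 1.8 kcal/mol): the direction carries to a further step, the size much less so. With this step's own numbers the rule reads 13.2 kcal/mol less 1.8 kcal/mol, or 11.4 kcal/mol; computed in the conductor-like model of acetonitrile, the barrier is 12.3 kcal/mol, so that 0.9 kcal/mol lies between the two, inside the margin; the barrier in the gas phase, left as it is, lies just as far from the value computed in the conductor-like model of acetonitrile, 0.9 kcal/mol.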